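`C[C:9]#[N+:3][CH-:6][C:8](Br)=[C:7](C)[CH3:4]`

On the left of the drawing, C9 carries a methyl group and is triple-bonded to N3, the atom with the formal positive charge. Next to N3 stands C6, a carbon with one hydrogen and the formal negative charge. C6 is joined to C8, which carries the bromine atom, and C8 is double-bonded to C7. C7 carries two methyl groups, and one of them is C4, the carbon that bears H4. The step as drawn is `C[C:9]#[N+:3][CH-:6][C:8](Br)=[C:7](C)[CH3:4]>>C/[CH:9]=[N:3]/[CH:6]=[C:8](/Br)[C:7](C)=[CH2:4]`. As drawn, from left to right, this step is a [1,6] shift of hydrogen from a methyl group, cis to the dipole on the far carbon of the vinyl group, to the nitrile carbon of a C-vinyl nitrile ylide, giving a 2-azatriene.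

Reading the two sides against each other, H4 is the atom that moves: H4-C4 breaks and H4-C9 forms. Counted along the chain, the atoms run C4, C7, C8, C6, N3, C9, so H4 passes between the two ends of a chain of six atoms. In the drawn product, C4-C7 rises to a double bond, C8-C6 rises to a double bond and C7-C8 drops to a single bond. C9 there bears the methyl group, the former H4 and a double bond to N3, and the drawing has no formal charges left. The drawing leaves two things open: how high the climb stands, and where on the path the transition state lies.

Throughout, unless the sentence names something else, read every energy as electronic energy at B3LYP-D3(BJ)/def2-SVP in the gas phase and every barrier as measured from the minimum at the reactant end of the path. In the same way, the bond orders are of Wiberg's kind, in the IAO basis and the charges are IAO charges.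

The atom to watch along the path is H4, between C4 and C9. At 1% of the stretch of the path in which the bonds change, the electronic energy at B3LYP-D3(BJ)/def2-SVP in the gas phase is 4.6 kcal/mol above the minimum at the reactant end of the path, with H4-C9 at 2.10 Å (bond order 0.05), H4-C4 at 1.12 Å (0.89). Then H4-C9 and H4-C4 are the bonds to read again. At 50% of that stretch the energy is 9.6 kcal/mol, with H4-C9 at 1.56 Å (bond order 0.26), H4-C4 at 1.21 Å (0.67). The point at 50% of that stretch is not the path's end: its energy stands 27.8 kcal/mol above the minimum at the product end of the path. The step comes out with a reaction energy that comes to -18.2 kcal/mol in electronic energy between the minima at the two ends of the path at B3LYP-D3(BJ)/def2-SVP in the gas phase.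

Where does the transition state lie? The transition state is reached at 56% of the stretch of the path in which the bonds change. And how do the bond orders place it? Early or late is judged here by the bond orders: on average the two forming and breaking bonds have come 41% of their way at the transition state (early under 40%, late over 60%), which makes it central; the place on the way, in per cent of the stretch, is a second measure. The path runs in one stage.

How high is the barrier? The calculation gives a barrier of 10.1 kcal/mol in electronic energy above the minimum at the reactant end of the path at B3LYP-D3(BJ)/def2-SVP in the gas phase. Beside it stands a barrier of 13.5 kcal/mol in electronic energy above the minimum at the reactant end of the path at ωB97M-V/def2-TZVP//B3LYP-D3(BJ)/def2-SVP in the gas phase.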